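`C/[N+:3]([CH2-:1])=[CH:6]/[C:9](C)=O.CO/[CH:7]=[CH:2]/C`

Two bonds have to be made, C6-C2 and C1-C7, and no bond has to be broken outright, in the reaction `C/[N+:3]([CH2-:1])=[CH:6]/[C:9](C)=O.CO/[CH:7]=[CH:2]/C>>CO[C@@H:7]1[CH2:1][N:3](C)[C@@H:6]([C:9](C)=O)[C@H:2]1C`. The step drawn here, read from left to right, is a 1,3-dipolar cycloaddition of an azomethine ylide to an alkene. The ylide `[CH2-:1]/[N+:3](C)=[CH:6]\[C:9](C)=O` is built on the three atoms C1, N3 and C6. N3 bears a methyl group and the formal positive charge and is double-bonded to C6, while C1 is a methylene end with the formal negative charge. C6 carries one hydrogen and an acetyl group, whose carbonyl carbon is C9. The alkene `C/[CH:2]=[CH:7]/OC` has a methoxy group and a hydrogen on C7, and a methyl group and a hydrogen on C2, with the methoxy and methyl groups drawn trans across the double bond. C2-C7 and N3-C6 each drop to a single bond. The product `CO[C@@H:7]1[CH2:1][N:3](C)[C@@H:6]([C:9](C)=O)[C@H:2]1C` carries no formal charge and is a pyrrolidine, a five-membered ring of C7, C1, N3, C6 and C2, with stereocentres drawn at C7, C6 and C2. A barrier is counted from the separated molecules; no structure was relaxed in a solvent model: each such model acts on the gas-phase geometries as they are; the barriers told here are electronic energies, all at B3LYP-D3(BJ)/def2-SVP. From the gas phase to a conductor-like polarizable continuum model of toluene this step's barrier goes from 5.0 kcal/mol to 6.6 kcal/mol: a change of +1.6 kcal/mol. Among the steps counted for the class, 168 in all, the shifts centre on a median of +1.3 kcal/mol, with eight of ten inside +0.9 kcal/mol to +1.9 kcal/mol; this step, itself counted, lies within that span. If a further step of this class is in question, the estimate of the barrier in the conductor-like model of toluene is the value in the gas phase plus 1.3 kcal/mol, the margin being 0.6 kcal/mol, the farthest that the span runs from its median; the margin is as wide as the shift scatters in the class and says nothing of a model's accuracy. On the present step 5.0 kcal/mol plus 1.3 kcal/mol comes out at 6.3 kcal/mol; the barrier computed in the conductor-like model of toluene is 6.6 kcal/mol; the two lie 0.3 kcal/mol apart, inside the margin; the barrier in the gas phase, left as it is, lies 1.6 kcal/mol from the value computed in the conductor-like model of toluene.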